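Start with what the drawing shows. The reactant `CC(=O)[C:4](=[O:8])[CH:3]=O` is a chain of three carbonyl groups. C4 is the middle carbonyl carbon, and O8 is the oxygen doubly bonded to it. On one side C4 carries an acetyl group, a carbonyl with a methyl on it. On the other side it carries the formyl group, whose carbon is C3. In the product `CC([O-])=[C:4]=[O+:8][CH:3]=O` the formyl group sits on O8, which is drawn with a positive charge, and the acetyl oxygen is drawn with a negative charge.

Two bonds change as drawn. The O8-C3 bond forms. The C4-C3 bond breaks. C3, C4 and O8 are the only reacting atoms, so the formyl carbon must pass through a ring of three atoms on its way from carbon to oxygen.

What would one expect from the structures alone? The forecaster reasoned that a product with separated charges should lie well above the neutral tricarbonyl. It therefore expected a transition state late on the path. The forecaster thought that C3 would have to lift away from C4 and only then lean onto O8, so that C4-C3 would change before O8-C3. It expected no intermediate, with the whole shift as a single event. The forecaster judged that the formyl group would be a reluctant migrating group, and it expected the charge separation to add to the cost of the climb.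

Now to the path itself, with two conventions set down beforehand. On the energies, what follows is electronic energy at B3LYP-D3(BJ)/def2-SVP in the gas phase wherever nothing else is named, with each barrier counted from the minimum at the reactant end of the path. On the bonds, the bond orders are of Wiberg's kind, in the IAO basis.

The place to look at the reactant end is the triangle of C3, C4 and O8: how close has the formyl carbon come to the oxygen, and how firmly does it still hold on to carbon? The calculation finds that 2% into the stretch of the path in which the bonds change, the electronic energy at B3LYP-D3(BJ)/def2-SVP in the gas phase stands at 26.2 kcal/mol above the minimum at the reactant end of the path; O8-C3 is 2.13 Å long (bond order 0.12), C4-C3 is 1.59 Å long (0.88).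

Next, where is the top? According to the calculation, the transition state lies at 43% of the stretch of the path in which the bonds change. On that position, the blind forecast that the transition state would be late does not hold: judged by how far the bond changes have come, the transition state is central.

How high is it? The calculation gives a barrier of 59.2 kcal/mol in electronic energy above the minimum at the reactant end of the path at B3LYP-D3(BJ)/def2-SVP in the gas phase. A second treatment on the same geometry gives a barrier of 57.0 kcal/mol in electronic energy above the minimum at the reactant end of the path at ωB97M-V/def2-TZVP//B3LYP-D3(BJ)/def2-SVP in the gas phase. On the height, the blind forecast of 55.0 kcal/mol for the barrier in electronic energy above the minimum at the reactant end of the path at B3LYP-D3(BJ)/def2-SVP in the gas phase came out 4.2 kcal/mol too low.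

Beyond the top, the same triangle is worth another look, now with the question of what still ties the formyl carbon to C4. The calculation finds that 75% into the stretch of the path in which the bonds change, the electronic energy at B3LYP-D3(BJ)/def2-SVP in the gas phase stands at 53.2 kcal/mol above the minimum at the reactant end of the path; O8-C3 is 1.47 Å long (bond order 0.78), C4-C3 is 2.12 Å long (0.12).

Do the two bonds change one by one? The calculation shows that O8-C3 reaches half of its change at 37% of the stretch of the path in which the bonds change, and that C4-C3 reaches half of its change at 42% of that stretch. On the sequence, the blind forecast that C4-C3 would change before O8-C3 along the path stays open: the calculation does not settle it.

That leaves the question of whether anything interrupts the shift on the way. On the shape of the path, the forecast that the path would run in one stage holds: the path has a single stage.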